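`CC[CH:3]=[N+:5]=[N-:9].CN(C)[C:1]#[N:4]`

An ethyl group and one hydrogen sit on C3 of the diazo compound `CC[CH:3]=[N+:5]=[N-:9]`, and a dimethylamino group sits on C1 of `CN(C)[C:1]#[N:4]`, next to the cyano nitrogen N4. The step as drawn joins these two molecules into `CC[C@@H:3]1[N:5]=[N:9][N:4]=[C:1]1N(C)C`. The step drawn here, read from left to right, is a 1,3-dipolar cycloaddition of a diazo compound to a cyano group. In the diazo compound, C3 is doubly bonded to N5, and N5 is doubly bonded to the terminal N9; N5 carries a formal positive charge and N9 a formal negative charge. In the other molecule, C1 is triply bonded to the terminal N4. Two bonds form: C3-C1 joins the two carbon atoms, and N9-N4 joins the two nitrogen ends. C3-N5 drops to a single bond, and C1-N4 drops to a double bond. New in the product is a ring through C3, N5, N9, N4 and C1, and no atom of it carries a formal charge. C3 now bears the ethyl group, one hydrogen, N5 and C1, and it is a stereocentre as drawn; C1 now bears the dimethylamino group, C3 and N4. In this class two molecules meet at the saddle point; level, geometries and harmonic frequencies: B3LYP-D3(BJ)/def2-SVP, gas phase; both barriers count from the separated molecules. No vibration is ever at rest; what all of them keep at absolute zero is the zero-point energy, and its change enters the barrier. This step's barrier: 16.0 kcal/mol in electronic energy, 17.4 kcal/mol with zero-point energy; the correction is +1.4 kcal/mol. The corrections of 57 counted steps of the class have a median of +1.4 kcal/mol; four fifths lie from +0.9 kcal/mol to +1.8 kcal/mol; the step told here lies inside that range. Expect a further step's barrier with zero-point energy to be its electronic barrier plus 1.4 kcal/mol, with a margin of 0.5 kcal/mol, as in at least four of five counted steps of the class. Applied here the rule yields 17.4 kcal/mol, the calculation 17.4 kcal/mol; that leaves 0.0 kcal/mol, which is inside the margin.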